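Let us put the step on the board and simply read it: `COC(=O)[c:4]1[n:5][n:3][cH:10][n:2][n:6]1.CCO[C:9]#[CH:8]>>CCO[C:9]1=[CH:8][C@:4]2(C(=O)OC)[N:5]=[N:3][C@H:10]1[N:2]=[N:6]2`. We look first at what sits on the reacting atoms. C4 belongs to the six-membered ring, stands between N5 and N6, and carries the ester group. C10 stands across the ring from it, between N3 and N2, and carries only a hydrogen. On the alkyne, C9 carries the ethoxy group and C8 carries a hydrogen. Two bonds form, C4-C8 and C10-C9. In the product, N5-N3 and N6-N2 are drawn as double bonds, and C8 and C9 are joined by a double bond.

The step drawn here, read from left to right, is a Diels-Alder reaction of an azine with an alkyne.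

Now, what would we expect from these structures alone? The forecaster reasoned, mistakenly, that the ester group makes C4 the most electrophilic ring carbon, whereas such a pi acceptor makes the far carbon, C10, the more electrophilic one. It reasoned that the ethoxy group makes C8 the nucleophilic end of the alkyne. The forecaster concluded that both groups should push the barrier down.

For the energy of the whole step, the forecaster reasoned that one of the pi bonds of the alkyne would turn into a sigma bond. It thought that the ring would give up little stabilization. The forecaster thought that the bicyclic product would count against this. The forecaster concluded that the step should run clearly downhill.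

Before we write any energy on the board, we agree on a convention: energies are given in electronic energy at ωB97M-V/def2-TZVP//B3LYP-D3(BJ)/def2-SVP in the gas phase and a barrier is counted from the separated molecules, unless something else is named. For our saddle point, the calculation gives a barrier that comes to 14.9 kcal/mol above the separated molecules, in electronic energy at ωB97M-V/def2-TZVP//B3LYP-D3(BJ)/def2-SVP in the gas phase. The blind forecast of 14.0 kcal/mol for the barrier in electronic energy above the separated molecules at ωB97M-V/def2-TZVP//B3LYP-D3(BJ)/def2-SVP in the gas phase lies 0.9 kcal/mol under the calculated value and counts as a hit.

Where do we start counting? We can stand at a second place and read a barrier that comes to 21.5 kcal/mol above the complex of the two partners, in electronic energy at ωB97M-V/def2-TZVP//B3LYP-D3(BJ)/def2-SVP in the gas phase. We can also put the two zeros next to each other: counted from the complex of the two partners the barrier in electronic energy at B3LYP-D3(BJ)/def2-SVP in the gas phase is 9.3 kcal/mol higher than counted from the separated molecules. Keep basis-set superposition in mind: with a double-zeta basis, partners that sit close use each other's basis functions, so the complex and the saddle point both come out a few kcal/mol too low relative to the separated molecules.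

Now we keep the structures and change the method. Level after level on the same structures (the saddle point and the minima on both sides, from B3LYP-D3(BJ)/def2-SVP), the barrier in electronic energy above the separated molecules in the gas phase reads 8.8 kcal/mol at B3LYP-D3(BJ)/def2-SVP, 9.3 kcal/mol at PBE0-D3(BJ)/def2-TZVP, 13.0 kcal/mol at ωB97X-D/def2-SVP, 16.5 kcal/mol at ωB97X-D/def2-TZVP and 14.9 kcal/mol at ωB97M-V/def2-TZVP. We take the shifts one at a time. To begin, with B3LYP-D3(BJ)/def2-SVP as the reference, PBE0-D3(BJ)/def2-TZVP//B3LYP-D3(BJ)/def2-SVP moves the barrier, counted from the separated molecules, by no more than 0.5 kcal/mol, in electronic energy in the gas phase: the two values count as about the same. Next, with B3LYP-D3(BJ)/def2-SVP as the reference, ωB97X-D/def2-SVP//B3LYP-D3(BJ)/def2-SVP gives a barrier, counted from the separated molecules, that is 4.2 kcal/mol higher, in electronic energy in the gas phase. And for the last of them, with B3LYP-D3(BJ)/def2-SVP as the reference, ωB97X-D/def2-TZVP//B3LYP-D3(BJ)/def2-SVP gives a barrier, counted from the separated molecules, that is 7.7 kcal/mol higher, in electronic energy in the gas phase.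

Where does all this lead? We end at the bicycle on the right of the board. The path has a reaction energy that comes to -45.9 kcal/mol between the minima at the two ends of the path, in electronic energy at ωB97M-V/def2-TZVP//B3LYP-D3(BJ)/def2-SVP in the gas phase. We also note a reaction energy that comes to -42.5 kcal/mol between the minima at the two ends of the path, in electronic energy at B3LYP-D3(BJ)/def2-SVP in the gas phase. The step has a reaction energy that comes to -53.6 kcal/mol between the separate, relaxed molecules of the two sides, in electronic energy at ωB97M-V/def2-TZVP//B3LYP-D3(BJ)/def2-SVP in the gas phase. On the energy of the whole step, the blind forecast of -28.0 kcal/mol for the reaction energy in electronic energy between the separate, relaxed molecules of the two sides at ωB97M-V/def2-TZVP//B3LYP-D3(BJ)/def2-SVP in the gas phase lies 25.6 kcal/mol over the calculated value.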